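On seeing the two structures, the forecaster pictured a four-centre exchange in which three bonds would have to change at once. The starting materials are `C[N:8]=[O:6]` and `N[C:7](=O)[OH:2]`, and the product is `C[N:8]([OH:2])[O:6][C:7](N)=O`. As drawn, the hydroxyl oxygen O2 keeps its hydrogen throughout. N8-O2 forms, C7-O6 forms, and C7-O2 breaks. The atoms N8, O6, C7 and O2 are joined in a closed sequence once the new contacts are drawn in.

The forecaster reasoned that such a compact ring would force poor orbital overlap on both new bonds. It reasoned further that the nitroso oxygen should be only a weak nucleophile toward the carbonyl carbon. No proton transfer was expected to relieve any build-up of charge along the way. The forecaster argued that the amino group on C7 would make that carbon less electrophilic, though it thought that the same group would steady the carbon as the hydroxyl group departs. On the energy balance, the forecaster judged that a strong carbon-oxygen bond and the nitrogen-oxygen pi bond would be traded for a new carbon-oxygen bond and a weak nitrogen-oxygen single bond. The product was therefore expected to lie above the reactant complex. From an unfavourable and concerted exchange the forecaster inferred that the barrier should be high and that the transition state should be late. The departing carbon-oxygen bond was expected to be already stretched there, and the new nitrogen-oxygen bond was expected to be advanced yet still longer than in the product.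

For the naming of the two molecules, partner A is `C[N:8]=[O:6]`, which bears O6 and N8, and partner B is `N[C:7](=O)[OH:2]`, which bears O2 and C7. In the optimised saddle point the reacting atoms form a ring of four atoms, and the structure has a single imaginary frequency of 654i cm-1. The geometry comes next, one bond at a time. For the new bond to nitrogen the optimised structure has an N8-O2 distance of 1.76 Å at the transition state, against an N8-O2 distance of 1.39 Å at the product end of the path. The blind forecast of 1.90 Å for N8-O2 at the transition state was 0.14 Å too long, which counts as a hit. The bond that the hydroxyl group gives up starts from a C7-O2 distance of 1.37 Å at the reactant end of the path and stands at a C7-O2 distance of 1.83 Å at the transition state. On this second length, the forecast of 1.85 Å for C7-O2 was 0.02 Å too long, which counts as a hit. The remaining contact of the ring, to the nitroso oxygen, shows a C7-O6 distance of 1.82 Å.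

Distances alone leave open how far each bond has changed, and a second measure is needed; by bond order is meant the Wiberg bond order in the IAO basis, by charge the IAO charge, at B3LYP-D3(BJ)/def2-SVP. On that measure, N8-O2 has made 57% of its change in bond order at the transition state, and C7-O2 has made 59% of its change in bond order. For the third bond, C7-O6 has made 39% of its change in bond order. Across the ring, the three forming and breaking bonds have made 52% of their change in bond order on average, and the calculation assigns a synchronicity of 0.87 at the transition state. As to where the saddle point lies along the path, the blind forecast that the transition state would be late does not hold: the transition state is central.

The cost of reaching this geometry can be split between the two molecules, which calls for a convention on energies: unless something else is named, an energy here is an electronic energy at ωB97M-V/def2-TZVP on geometries from B3LYP-D3(BJ)/def2-SVP in the gas phase, and a barrier is counted from the complex of the two partners. Bending and stretching each molecule into its shape at the saddle point is charged separately, and the electronic distortion energy of partner B at B3LYP-D3(BJ)/def2-SVP in the gas phase, 53.4 kcal/mol, is larger than that of partner A, 9.0 kcal/mol. Set against these costs is an electronic interaction energy of -3.3 kcal/mol between the two distorted partners at the transition state at B3LYP-D3(BJ)/def2-SVP in the gas phase. Between the two ends of the path the computed result is a reaction energy in electronic energy between the minima at the two ends of the path at ωB97M-V/def2-TZVP//B3LYP-D3(BJ)/def2-SVP in the gas phase that comes to 10.8 kcal/mol. What remains is the height of the saddle point itself, for which the calculation gives a barrier in electronic energy above the complex of the two partners at ωB97M-V/def2-TZVP//B3LYP-D3(BJ)/def2-SVP in the gas phase that comes to 69.6 kcal/mol. The blind forecast of 45.0 kcal/mol for the barrier in electronic energy above the complex of the two partners at ωB97M-V/def2-TZVP//B3LYP-D3(BJ)/def2-SVP in the gas phase was 24.6 kcal/mol too low.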